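What does it take to run this step, `C[C:1](=O)[C:3](O)(O)[CH:5]=[O:6]>>C[C:1](=O)[O:6][CH:5]=[C:3](O)O`, and how high is its barrier?

The steps classed with this one are steps that start from one molecule, taken from two public data sets and computed anew; they share one pattern of bonds with it: a carbon-oxygen bond forms, a carbon-carbon bond breaks, a carbon-carbon single bond becomes a double bond and a carbon-oxygen double bond becomes a single bond. Of a structure only the changing bonds, and which of them have an atom in common, decide on membership; 10 non-hydrogen atoms is the largest member's size.

C1-O6 has to be made and C3-C1 has to be broken. In the same step, C3-C5 rises to a double bond and C5-O6 drops to a single bond. The reactant is a chain of four carbons that ends in a methyl group on one side and an aldehyde group on the other. C1 is a ketone carbon: it carries the methyl group and a doubly bonded oxygen, and its remaining bond goes to C3. C3 bears two hydroxyl groups and links C1 to C5. C5 is the aldehyde carbon, with one hydrogen and its double bond to O6. At the saddle point C1, C3, C5 and O6 form a ring of four atoms. What is new in the product is an ester group, in which O6 links C1 to C5, and a carbon-carbon double bond from C5, with its one hydrogen, to C3, with its two hydroxyl groups.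

One level throughout, B3LYP-D3(BJ)/def2-SVP, geometries and harmonic frequencies included; 298.15 K, an ideal gas at 1 atm; in this class one molecule passes through the saddle point; each barrier is taken from the minimum at the reactant end of the path. A free energy of activation holds more than the electronic barrier: the changes in zero-point energy and thermal enthalpy, and the entropy change times minus the temperature. This step's barrier is 51.4 kcal/mol in electronic energy and 51.8 kcal/mol in free energy: a correction of +0.4 kcal/mol. The entropy term alone comes to +1.3 kcal/mol: a single molecule keeps its translation and nearly all its rotation on the way to the saddle point. Over 244 counted steps of the class: a median correction of -1.8 kcal/mol, -3.2 kcal/mol to -0.4 kcal/mol for four in five; this step's correction lies over that range. For a further step of the class: its electronic barrier less 1.8 kcal/mol, margin 1.4 kcal/mol: enough in at least four of five counted steps. For this step the median correction gives 49.6 kcal/mol, the computed barrier 51.8 kcal/mol: a gap of 2.2 kcal/mol, outside the margin.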